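The forecaster's first thought on seeing `C[C:8](C)=[S+:5][O-:6].CC(C)C[C:3]#[CH:2]>>CC(C)C[C:3]1=[CH:2][C:8](C)(C)[S:5][O:6]1`: a three-atom unit should add across a triple bond and close a five-membered ring. The step drawn here, read from left to right, is a 1,3-dipolar cycloaddition of a sulfine (a thiocarbonyl oxide) to an alkyne. Partner A is `C[C:8](C)=[S+:5][O-:6]`, which bears S5, O6 and C8, and partner B is `[CH:2]#[C:3]CC(C)C`, which bears C2 and C3.

I read the drawing before anything else. C8 carries two methyl groups and a double bond to S5. S5 carries O6. C2 is the terminal alkyne carbon. C3 carries the branched alkyl chain. C8-C2 forms. O6-C3 forms. The ring of the product holds C8, S5, O6, C3 and C2. The drawn product has a double bond at C2-C3 and a single bond at C8-S5.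

Now the forecaster's line of thought, step by step. The forecaster expected C8 to be the nucleophilic end of the dipole. The forecaster reasoned that C8 would reach for the open terminal carbon C2. The forecaster thought the oxygen end would be the weaker bond former. The forecaster expected the carbon-carbon bond to be clearly shorter than the carbon-oxygen bond at the saddle point.

The climb came next in that reasoning. The forecaster argued that an alkyne would pay more than an alkene to bend toward the product geometry. The forecaster expected the two methyl groups on C8 to resist as that carbon pyramidalised. The forecaster judged the dipole to be stable rather than highly activated. The forecaster expected electronic reorganisation and those methyl groups to set the barrier.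

One question remained, the place of the saddle point along the path. The forecaster pictured substantial bond formation in a ring still far from closed. The forecaster concluded that the transition state would be central.

I leave that reasoning there and go to the structures themselves. Take C8-C2. The optimised saddle point has C8-C2 at 2.15 Å at the transition state. The forecast of 2.22 Å for C8-C2 is 0.07 Å longer than the calculated value and counts as a hit.

Then O6-C3. In the calculation I find O6-C3 at 2.26 Å. The forecast of 2.45 Å for O6-C3 is 0.19 Å longer than the calculated value. For scale I take C8-C2 at 1.51 Å at the product end of the path and O6-C3 at 1.36 Å.

I need bond orders now. The charges are IAO charges and the bond orders are of Wiberg's kind, in the IAO basis, at B3LYP-D3(BJ)/def2-SVP. The saddle point carries C8-C2 with a bond order of 0.37 at the transition state and O6-C3 with a bond order of 0.25. Around the ring I read C8-S5 with a bond order of 1.27, C2-C3 with a bond order of 2.47 and S5-O6 with a bond order of 1.15.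

How far have the new bonds come? C8-C2 stands at 37% of its change in bond order, and O6-C3 stands at 24% of its change in bond order. The two forming bonds have made 31% of their change in bond order on average. The computed geometry also has a synchronicity of 0.78 at the transition state. Along the path the bonds change in one stage. The blind forecast that the transition state would be central does not hold: the transition state is early.

Where does the charge go? Partner A has taken up 0.05 e of charge at the transition state, and partner B has given up 0.05 e of charge at the transition state. On the carbon end I set C8 with a charge of -0.17 e at the reactant end of the path beside C8 with a charge of -0.09 e at the transition state. On the oxygen end I set O6 with a charge of -0.81 e at the reactant end of the path beside O6 with a charge of -0.73 e at the transition state.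

Energy comes next. What follows is free energy (harmonic, 1 M) at ωB97M-V/def2-TZVP on geometries from B3LYP-D3(BJ)/def2-SVP in the gas phase wherever nothing else is named, with each barrier counted from the complex of the two partners. What does bending the partners cost? The electronic distortion energy of partner B at B3LYP-D3(BJ)/def2-SVP in the gas phase, 9.2 kcal/mol, is smaller than that of partner A, 16.4 kcal/mol. Against that cost I set an electronic interaction energy of -12.0 kcal/mol between the two distorted partners at the transition state at B3LYP-D3(BJ)/def2-SVP in the gas phase.

The step as a whole has a reaction energy in free energy (harmonic, 1 M) between the minima at the two ends of the path at ωB97M-V/def2-TZVP//B3LYP-D3(BJ)/def2-SVP in the gas phase that comes to -36.1 kcal/mol.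

One height is left, and I take it across the functionals. Keeping the structures of the saddle point and of the minima on both sides as B3LYP-D3(BJ)/def2-SVP gave them, the barrier in free energy (harmonic, 1 M) above the complex of the two partners in the gas phase is 24.8 kcal/mol at B3LYP-D3(BJ)/def2-SVP, 26.0 kcal/mol at M06-2X/6-31G(d), 23.7 kcal/mol at PBE0-D3(BJ)/def2-SVP, 28.2 kcal/mol at PBE0-D3(BJ)/def2-TZVP and 31.6 kcal/mol at ωB97M-V/def2-TZVP. The blind forecast of 27.0 kcal/mol for the barrier in free energy (harmonic, 1 M) above the complex of the two partners at ωB97M-V/def2-TZVP//B3LYP-D3(BJ)/def2-SVP in the gas phase lies 4.6 kcal/mol under the calculated value.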